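The reaction as drawn is `CC[S@:7](=O)C(F)F.C[C:8](=[O:6])[O:4][OH:1]>>CC[S@:7](=O)(C(F)F)=[O:1].C[C:8]([OH:6])=[O:4]`. On the left, the sulfur S7 carries an ethyl group, a difluoromethyl group and one doubly bonded oxygen, and it has no bond to any atom of the other molecule. In the second molecule a methyl group sits on the carbonyl carbon C8, which holds O6 by a double bond and O4 by a single bond. O4 is tied to O1 through the peroxide link, and O1 carries the hydrogen H1. Partner A is `CC[S@:7](=O)C(F)F`, which bears S7, and partner B is `C[C:8](=[O:6])[O:4][OH:1]`, which bears O1, H1, O4, O6 and C8. The step drawn here, read from left to right, is an oxidation of a sulfoxide to a sulfone by a peracid. The barrier is computed for the neutral sulfoxide and the neutral peracid in the gas phase, so it gives no rate, and this step alone does not show how a sulfoxide compares with its sulfide.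

Which bonds have to change? Setting the two sides against each other, S7-O1 forms and H1-O6 forms, while O1-H1 breaks and O1-O4 breaks. That makes two new bonds and two lost ones. On the acid side, C8-O6 drops to a single bond and O4-C8 rises to a double bond, so the former carbonyl oxygen O6 ends up holding the former H1. Two questions stay open: do all four changes belong to one event, and how does the passage of the hydrogen relate to the breaking of the peroxide link?

What does the saddle point look like? The optimised structure has lengths of 2.06 Å for S7-O1 and 1.62 Å for H1-O6 and 1.01 Å for O1-H1 and 1.82 Å for O1-O4 at the transition state, with a single imaginary frequency of 370i cm-1. At the two ends of the path stand O1-O4 at 1.43 Å at the reactant end of the path and S7-O1 at 1.48 Å at the product end of the path.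

Bond orders are Wiberg bond orders in the IAO basis and charges are IAO charges, at B3LYP-D3(BJ)/def2-SVP. How far has each bond come at the saddle point? O1-O4 has made 49% of its change in bond order at the transition state, and S7-O1 has made 33% of its change in bond order. For the two bonds to hydrogen, H1-O6 has made 14% of its change in bond order, and O1-H1 has made 10% of its change in bond order. Where does that place the saddle point between the two ends? The four forming and breaking bonds have made 27% of their change in bond order on average, and the saddle point is early.

Are there separate events along the path? Along the path the bonds change in one stage. And in what sequence do the bonds move? Along the path O1-O4 changes before S7-O1, and along the path H1-O6 and O1-H1 change together.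

Which partner gives electrons? The frontier orbitals offer two pairings, and the gap from the HOMO of partner B to the LUMO of partner A at B3LYP-D3(BJ)/def2-SVP, 7.9 eV, is larger than the gap from the HOMO of partner A to the LUMO of partner B at B3LYP-D3(BJ)/def2-SVP, 6.1 eV. The charge at the saddle point settles the direction: partner A has given up 0.41 e of charge at the transition state.

How high is the climb to this saddle point, and where does the step end? Energies are given in enthalpy at ωB97M-V/def2-TZVP//B3LYP-D3(BJ)/def2-SVP in the gas phase, unless something else is named, and a barrier is counted from the complex of the two partners. The climb comes out as a 24.9 kcal/mol barrier at ωB97M-V/def2-TZVP//B3LYP-D3(BJ)/def2-SVP in the gas phase, in enthalpy, above the complex of the two partners. For the whole step, the calculation gives a reaction energy of -72.5 kcal/mol at ωB97M-V/def2-TZVP//B3LYP-D3(BJ)/def2-SVP in the gas phase, in enthalpy, between the minima at the two ends of the path.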